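Let us put the step on the board and read it: `C[C:6](=O)[O:1]/[CH:5]=[C:2](/Br)[C:3](C)=[O:8]>>C[C:6](=O)[O:8]/[C:3](C)=[C:2](/Br)[CH:5]=[O:1]`. On the left, C6 is the acyl carbon, with a methyl group and a carbonyl oxygen, and it is bonded to O1. O1 sits on C5, which carries one hydrogen and is double-bonded to C2. C2 carries the bromine. Next to it stands C3, with a methyl group and the ketone oxygen O8. On the right, the same acyl group stands on O8, so O8-C6 forms and O1-C6 breaks. The drawing also moves its double bonds: C3-C2 rises to a double bond and C5-O1 rises to a double bond, while O8-C3 drops to a single bond and C2-C5 drops to a single bond. The bromine stays on C2.

As drawn, from left to right, this step is a 1,5-shift of an acyl group between the two oxygens of an enol ester of a 1,3-dicarbonyl compound.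

Now the questions for the board. When one of us says "the barrier" of this step, which number is meant? How high is the saddle point between these two structures? What number does that same saddle point get when we change the level of theory, or the medium? And where does the right-hand structure lie against the left-hand one?

We begin by fixing our convention: the level is ωB97M-V/def2-TZVP//B3LYP-D3(BJ)/def2-SVP in the gas phase and the energies are given in electronic energy, unless something else is named; a barrier is counted from the reactant at its lowest located minimum. On that footing, the calculation places the step at a 16.8 kcal/mol barrier in electronic energy above the reactant at its lowest located minimum at ωB97M-V/def2-TZVP//B3LYP-D3(BJ)/def2-SVP in the gas phase.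

Now we line up what the same structures give. The barrier in electronic energy above the reactant at its lowest located minimum in the gas phase, always with the saddle point and the minima on both sides as optimised at B3LYP-D3(BJ)/def2-SVP, comes to 14.3 kcal/mol at B3LYP-D3(BJ)/def2-SVP, 14.8 kcal/mol at B3LYP-D3(BJ)/def2-TZVP, 19.4 kcal/mol at M06-2X/def2-TZVP, 15.4 kcal/mol at PBE0-D3(BJ)/def2-TZVP and 16.8 kcal/mol at ωB97M-V/def2-TZVP.

We can also hold each one against the level that produced the geometries. Set against B3LYP-D3(BJ)/def2-SVP, B3LYP-D3(BJ)/def2-TZVP//B3LYP-D3(BJ)/def2-SVP moves the barrier, counted from the reactant at its lowest located minimum, by 0.5 kcal/mol, which counts as about the same, both in electronic energy in the gas phase. Then, set against B3LYP-D3(BJ)/def2-SVP, PBE0-D3(BJ)/def2-TZVP//B3LYP-D3(BJ)/def2-SVP raises the barrier, counted from the reactant at its lowest located minimum, by 1.1 kcal/mol, both in electronic energy in the gas phase. And, set against B3LYP-D3(BJ)/def2-SVP, M06-2X/def2-TZVP//B3LYP-D3(BJ)/def2-SVP raises the barrier, counted from the reactant at its lowest located minimum, by 5.1 kcal/mol, both in electronic energy in the gas phase.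

Last comes the medium, with two continuum models for each of two solvents. We take the polar-named pair of entries one solvent at a time. Going from the gas phase to a conductor-like polarizable continuum model of acetonitrile at B3LYP-D3(BJ)/def2-SVP, in electronic energy, raises the barrier, counted from the reactant at its lowest located minimum, by 2.8 kcal/mol. With the second model, going from the gas phase to the SMD (solvation model based on density) continuum model of acetonitrile at B3LYP-D3(BJ)/def2-SVP, in electronic energy, raises the barrier, counted from the reactant at its lowest located minimum, by 2.0 kcal/mol. Now the other solvent. Going from the gas phase to a conductor-like polarizable continuum model of toluene at B3LYP-D3(BJ)/def2-SVP, in electronic energy, raises the barrier, counted from the reactant at its lowest located minimum, by 1.4 kcal/mol. With its second model, going from the gas phase to the SMD (solvation model based on density) continuum model of toluene at B3LYP-D3(BJ)/def2-SVP, in electronic energy, moves the barrier, counted from the reactant at its lowest located minimum, by 0.8 kcal/mol, which counts as about the same.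

That leaves the question of where the step leads. The calculation finds a reaction energy of -0.7 kcal/mol in electronic energy between the minima at the two ends of the path at B3LYP-D3(BJ)/def2-SVP in the gas phase. The path shows a reaction energy of -0.1 kcal/mol in electronic energy between the minima at the two ends of the path at ωB97M-V/def2-TZVP//B3LYP-D3(BJ)/def2-SVP in the gas phase.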